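Start with the groups next to the metal, the way to answer your question on how tall the barrier of this step stands. Here is the step, an aldehyde meeting a ruthenium hydride: `Cc1nn(-c2ccccc2)c(Oc2ccccc2Cl)c1[CH:6]=[O:2].[RuH:5]<-1<-2<-3<-4<-5<-6(<-[cH]7[cH]6[cH]2[cH]5[cH]4[cH]37)[N](CC[NH2:1]1)S(=O)(C)=O>>Cc1nn(-c2ccccc2)c(Oc2ccccc2Cl)c1[CH2:6][OH:2].[Ru:5]<-1<-2<-3<-4<-56(<-[cH]7[cH]1[cH]2[cH]3[cH]5[cH]74)[N](CC[NH:1]6)S(C)(=O)=O`. An arrow marks a ligand atom that lends electrons to the metal, and arrows from neighbouring carbons stand together for one side-on hold. The ligands of Ru5 at the start include benzene and a mesylated ethylenediamine. The diamine forms a five-membered ring with Ru5 through N1 and the nitrogen carrying the sulfonyl group, and H5 is bonded straight to Ru5. N1 carries H1 as well. On the partner, C6 is doubly bonded to O2 and hangs on a pyrazole ring, which also carries a methyl group, a phenyl group and a chlorophenoxy group. What happens here is the reduction of a carbonyl group by a ruthenium hydride and the amine bound beside it. In the drawing C6-H5 and O2-H1 form, and Ru5-H5 and N1-H1 break. Both energies and geometries stem from a neural network potential named OrbMol v2. The two molecules make up a single complex at the start and at the end.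

The forecaster was given the structures, the type of step, the method and a remark on the start, but no number. The forecaster read the step as a concerted outer-sphere transfer through a six-membered arrangement, with H5 going to C6 while H1 went to O2. It reasoned that a hydrogen bond between H1 and O2 already held the aldehyde in the first minimum, leaving little organisation cost in the barrier. It judged that the sulfonyl group drew electron density from the metal, making H5 less hydridic but H1 more acidic. It reasoned that the electron-rich pyrazole ring pushed density toward the carbonyl, leaving C6 less electrophilic and costing conjugation on reduction, which raised the barrier. It expected a modest barrier and a slightly uphill step, the unsaturated amido metal fragment being costly and only partly repaid by a hydrogen bond from the new alcohol back to N1. It also expected the hydride to lead the proton, with H5 roughly midway between Ru5 and C6 at the saddle.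

Here is what the calculation found. How far has the hydride travelled at the top of the climb? The hydride still bridges metal and carbon at the saddle point, nearer to carbon, while the proton is on the move. C6-H5 is 1.21 Å in the transition state, and at the saddle point Ru5-H5 comes to 1.89 Å. What about the hydrogen leaving N1? O2-H1 is 1.27 Å in the transition state, and N1-H1 is 1.22 Å in the transition structure. And the rest of the frame at that point? At the transition state O2-C6 is 1.33 Å, and Ru5-N1 stands at 2.08 Å at the saddle point. The angle Ru5-H5-C6 measures 147° at the saddle, and at the transition state the angle N1-H1-O2 comes to 167°. The aromatic ring on C6 points away from the ring ligand of Ru5, and the opposite arrangement was not computed. No bond lengths are given for the start and the end, as too few were checked. Where does the path lead from that saddle point? The path runs through to the alcohol, and it is less sure that no ion pair, with the hydride alone moved, lies on the way behind a saddle point of its own.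

Now to your barrier. OrbMol v2 imitates ωB97M-V/def2-TZVPD; a small network taught at this level on like steps corrected its electronic energies. Zero-point energy is left out of the electronic energies, and a hydrogen moves in this step. Energies are gas-phase electronic energy, measured from the first minimum. This step climbs over a 20.2 kcal/mol barrier. Just one starting conformer and arrangement of the partners was followed. Counted from the start, the final form is 5.1 kcal/mol higher. The alcohol complex sits behind an activation barrier of 15.1 kcal/mol for the way back.

Now set the forecaster beside those figures. On the barrier the forecaster gave 9.0 kcal/mol, which is 11.2 kcal/mol too low. On end minus start the forecaster said 4.0 kcal/mol, which is 1.1 kcal/mol too low. Its geometry comes last. The guess for C6-H5 in the transition state, 1.50 Å, ended up 0.29 Å too long, and for Ru5-H5 in the transition state the guess came to 1.75 Å, 0.14 Å too short.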